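The ring of atoms in which the bonds change has six members at the saddle point of the step `C[C:7]1(O)O[C:9]1(O)[CH3:4].C[CH:3]=[O:2]>>C[CH:3]([OH:2])[C:7](C)(O)O[C:9](O)=[CH2:4]`. In this step, as in every member of its class, a carbon-carbon bond forms, a hydrogen-oxygen bond forms, a carbon-carbon bond breaks, a carbon-hydrogen bond breaks, a carbon-carbon single bond becomes a double bond and a carbon-oxygen double bond becomes a single bond; the members are steps that start from two molecules, all from a public data set and recomputed here. Of a structure only the changing bonds, and which of them have an atom in common, decide on membership; 10 non-hydrogen atoms is the largest member's size. The six reacting atoms, taken round the ring at the saddle point, are C7, C3, O2, H4, C4 and C9. One molecule, `C[C:7]1(O)O[C:9]1([CH3:4])O`, is an oxirane, a three-membered ring of C7, C9 and one oxygen. C7 carries a methyl group and a hydroxy group. C9 carries a hydroxy group and a methyl group too, whose carbon is C4 and one of whose three hydrogens is H4. Neither ring carbon bears a hydrogen. The other molecule, `C[CH:3]=[O:2]`, is acetaldehyde: C3 bears a hydrogen and a methyl group and is doubly bonded to O2. Between the two molecules, C7-C3 forms, joining a ring carbon of the oxirane to the carbonyl carbon of acetaldehyde. O2-H4 forms at the carbonyl oxygen, and the hydrogen it takes is a carbon-bound one. C4-H4 breaks in the methyl group on C9. Inside the oxirane, C7-C9 breaks, which opens the three-membered ring at its carbon-carbon edge. C9-C4 rises to a double bond, and C3-O2 drops to a single bond. The product, `[CH2:4]=[C:9](O)O[C:7](C)(O)[CH:3](C)[OH:2]`, is an open chain: C3 now bears a hydroxy group, O2 with the former H4, and is bonded to C7, C9 ends in the methylene carbon C4 by a double bond, and the oxygen of the former ring alone links C7 to C9. The two barriers told here count from the separated molecules; in this class two molecules meet at the saddle point; all at B3LYP-D3(BJ)/def2-SVP, geometries and harmonic frequencies too, as ideal gases at 298.15 K and 1 atm each. To the electronic barrier are added the changes in zero-point energy and thermal enthalpy and the entropy term, which is minus the temperature times the change in entropy. The electronic barrier of this step, 44.9 kcal/mol, becomes 58.6 kcal/mol in free energy: the correction amounts to +13.7 kcal/mol. +13.9 kcal/mol is the entropy term by itself: where two molecules moved and turned freely, one unit does so at the saddle point, and the rest has become vibration. 48 steps counted for the class: a median correction of +10.3 kcal/mol, four in five between +8.5 kcal/mol and +12.5 kcal/mol; this step's correction lies over that range. For a further step of the class: its electronic barrier plus 10.3 kcal/mol, margin 2.2 kcal/mol: enough in at least four of five counted steps. Here: 55.2 kcal/mol by the sum, 58.6 kcal/mol by the calculation: 3.4 kcal/mol apart, outside the margin. This step's electronic barrier is better taken from ωB97M-V/def2-TZVP, which on the same geometries gives 53.9 kcal/mol.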